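The question is how the step `COC(=O)C1(C(=O)OC)CC[C:4](=[O+:3][O-:2])CC1>>COC(=O)C1(C(=O)OC)CC[C:4]2(CC1)[O:3][O:2]2` runs along its path from the reactant end to the product end, where its transition state lies and how high it stands.

Begin at the reactant end, with every bond still as drawn on the left. The reactant holds a six-membered carbocycle. One ring carbon bears two methyl ester groups, each joined to the ring through its carbonyl carbon and ending in a methoxy group. The ring carbon across from that one is C4. C4 is double-bonded to O3, which carries the formal positive charge. O3 is singly bonded to the terminal O2, which carries the formal negative charge. C4 and O2 share no bond at this end.

The step drawn here, read from left to right, is a closure of a carbonyl oxide to a dioxirane.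

On the right of the drawing, a three-membered ring of one carbon and two oxygens shares its carbon with the six-membered carbocycle, and the formal charges are gone. C4-O2 forms. C4-O3 drops to a single bond. O3 and O2 stay joined. C4 goes from three bonded neighbours to four, O2 goes from one to two, and O3 keeps two. The two ester groups stand the same on both sides of the drawing.

The drawing leaves the energies and the place of the transition state open. The path has a single stage. Throughout, energies are given in electronic energy at B3LYP-D3(BJ)/def2-SVP in the gas phase and a barrier is counted from the minimum at the reactant end of the path, unless something else is named. The bond orders are of Wiberg's kind, in the IAO basis.

Where does the transition state lie? The transition state lies at 0% of the stretch of the path in which the bonds change.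

How high does it stand? The calculation finds a barrier that comes to 22.6 kcal/mol above the minimum at the reactant end of the path, in electronic energy at B3LYP-D3(BJ)/def2-SVP in the gas phase. Beside it stands a barrier that comes to 20.4 kcal/mol above the minimum at the reactant end of the path, in electronic energy at ωB97M-V/def2-TZVP//B3LYP-D3(BJ)/def2-SVP in the gas phase.

How far has the forming bond come at the transition state? At the transition state the forming bond stands at 5% of its change in bond order; under 40% counts as early and over 60% as late, so it is early; the per cent of the stretch measures something else, the place on the way.

The atoms to look at along the stretch are C4 and O2. The point at 24% of the stretch of the path in which the bonds change has an electronic energy at B3LYP-D3(BJ)/def2-SVP in the gas phase of 20.2 kcal/mol above the minimum at the reactant end of the path, with 1.92 Å for C4-O2 (bond order 0.49).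

C4 and O2 are again the atoms to look at. The point at 93% of that stretch has an energy of -6.9 kcal/mol, with 1.49 Å for C4-O2 (bond order 0.87).

At 93% of that stretch the path is not yet at its end: the energy there lies 11.6 kcal/mol above the minimum at the product end of the path. The step has a reaction energy that comes to -18.5 kcal/mol between the minima at the two ends of the path, in electronic energy at B3LYP-D3(BJ)/def2-SVP in the gas phase.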